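`CC(C)C[C:6](=[CH2:4])[CH2:9][O:1][C:5]#[N:8]`

Six atoms make up the ring in which the bonds change, O1, C5, N8, C4, C6 and C9, and they carry their labels in the reaction as drawn: `CC(C)C[C:6](=[CH2:4])[CH2:9][O:1][C:5]#[N:8]>>CC(C)C[C:6]([CH2:4][N:8]=[C:5]=[O:1])=[CH2:9]`. The starting molecule is an allyl cyanate. Its oxygen O1 links the methylene carbon C9 to C5, and C5 is the carbon of the cyano group, with a triple bond to N8. C9 is bonded to C6, the middle carbon of the allyl unit, and C6 has a double bond to the methylene end C4. C6 also bears an isobutyl group, attached through that group's own methylene carbon. At the allyl end C4 the new bond N8-C4 forms, and at the other allyl end O1-C9 breaks. C6-C4 drops to a single bond and C9-C6 rises to a double bond. At the cyanate carbon, C5-O1 rises to a double bond and N8-C5 drops to a double bond. The product is an isocyanate, with the nitrogen now on C4 and C9 now the methylene end of the alkene.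

The numbers of 34 reactions of our own computing, each, as drawn, a [3,3]-sigmatropic rearrangement of an allylic cyanate or thiocyanate to an isocyanate or isothiocyanate, stand together on a card (a summary in numbers, counted over reactions of one class) of this reaction's class; these reactions all start from an allyl cyanate. The card's reactions differ from one another in the group on the middle allyl carbon of the cyanate; in all else that is drawn they are alike. The level is ωB97M-V/def2-TZVP//B3LYP-D3(BJ)/def2-SVP in the gas phase, the energies are electronic, and a barrier counts from the minimum at the reactant end of the path. The card's barriers have a median of 20.0 kcal/mol; eight of ten lie between 18.8 kcal/mol and 23.4 kcal/mol. The card checks itself: one member is left out and estimated by the median of the rest, and so each in turn; the mean miss is 1.3 kcal/mol, and for 79% of the members the estimate comes within two kcal/mol. Made without this reaction, the estimate is 20.1 kcal/mol. This reaction's barrier from the calculation itself is 19.5 kcal/mol. This barrier lies inside the span in which eight of ten of the card's barriers lie. The estimate is 0.6 kcal/mol too high; this miss is smaller than the card's mean error, 1.3 kcal/mol. At the saddle point, N8-C4: between 2.33 Å and 2.44 Å in eight of ten of the card's reactions, 2.41 Å by the card's estimate, 2.44 Å in the calculation; O1-C9: between 1.97 Å and 2.07 Å in eight of ten of the card's reactions, 2.02 Å by the card's estimate, 2.01 Å in the calculation.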